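A: To the forecaster the five-membered ring with its sulfur and two oxygens was what caught the eye.

B: Draw the step, so that we read the same thing.

A: As drawn: `COC(=O)[C:7]1=[C:2](c2ccco2)[CH2:3][S:6](=O)(=O)[CH2:8]1>>COC(=O)[C:7]([C:2](c1ccco1)=[CH2:3])=[CH2:8].O=[S:6]=O`.

B: And what do you call it?

A: The step drawn here, read from left to right, is a cheletropic loss of sulfur dioxide from a 3-sulfolene to a diene.

B: Walk me round the ring.

A: S6 carries the two oxygens and sits between C3 and C8, both methylene carbons. C3 is bonded to C2, C8 is bonded to C7, and C2 and C7 share the ring's double bond. C2 bears the furan ring and C7 bears the ester group.

B: Which bonds have to change?

A: C3-S6 and C8-S6 break, so the sulfur leaves with its oxygens. C3-C2 rises to a double bond, C7-C8 rises to a double bond, and C2-C7 drops to a single bond. Both substituents end up on the inner carbons of the open chain.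

B: Before any energy: what did the forecaster make of the height of this step?

A: The forecaster reasoned that breaking two carbon-sulfur bonds would be paid for only in part by the new pi bonds and the sulfur dioxide. It reasoned that the furyl and ester groups should lower the barrier somewhat by conjugating with the diene. From those two thoughts it expected one firm figure for the barrier.

B: And the two bonds to sulfur, were they expected to stretch alike?

A: The forecaster thought the furan ring would carry developing allylic character at C2 and C3 better than the ester group would at C7 and C8, a mistaken premise, since breaking either bond to sulfur leaves the nearer group on the middle carbon of the allyl unit, where it cannot take up a charge or radical. From that premise the forecaster expected C3-S6 to stretch further than C8-S6.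

B: What look did that give the transition state?

A: The forecaster pictured stretched carbon-sulfur bonds beside a diene still unfinished. It concluded that the transition state should be central.

B: Now the calculation. What frame do the energies stand in?

A: Barriers are counted from the reactant at its lowest located minimum; unless something else is named they are given in electronic energy, in the gas phase, at ωB97M-V/def2-TZVP//B3LYP-D3(BJ)/def2-SVP.

B: Start with the two ends of the step.

A: The calculation assigns the step a reaction energy of 19.6 kcal/mol in electronic energy between the separate, relaxed molecules of the two sides at ωB97M-V/def2-TZVP//B3LYP-D3(BJ)/def2-SVP in the gas phase.

B: And the climb between them?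

A: Here the calculation has a barrier in electronic energy above the reactant at its lowest located minimum at ωB97M-V/def2-TZVP//B3LYP-D3(BJ)/def2-SVP in the gas phase that comes to 37.5 kcal/mol. The blind forecast of 33.0 kcal/mol for the barrier in electronic energy above the reactant at its lowest located minimum at ωB97M-V/def2-TZVP//B3LYP-D3(BJ)/def2-SVP in the gas phase lies 4.5 kcal/mol under the calculated value.

B: Take the bonds to sulfur one by one, beginning on the furyl side.

A: That bond shows a C3-S6 distance of 1.83 Å at the reactant end of the path and a C3-S6 distance of 2.15 Å at the transition state. The forecast of 2.45 Å for C3-S6 is 0.30 Å longer than the calculated value.

B: The ester side?

A: There the path shows a C8-S6 distance of 1.83 Å at the reactant end of the path and a C8-S6 distance of 2.47 Å at the transition state. The forecast of 2.30 Å for C8-S6 is 0.17 Å shorter than the calculated value.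

B: Side by side?

A: C3-S6 at the transition state, 2.15 Å, is shorter than C8-S6, 2.47 Å. The forecast that C3-S6 would stretch further than C8-S6 does not hold.

B: Lengths are one measure. What other measure do we have?

A: By bond order is meant the Wiberg bond order in the IAO basis, by charge the IAO charge, at B3LYP-D3(BJ)/def2-SVP.

B: Apply it to the bonds at sulfur.

A: They stand as C3-S6 with a bond order of 0.44 at the transition state and C8-S6 with a bond order of 0.27. Counted as progress, C3-S6 has made 44% of its change in bond order, and C8-S6 has made 64% of its change in bond order. C8-S6 is further along than C3-S6 at the transition state.

B: What of the carbons between them?

A: The carbon chain carries C3-C2 with a bond order of 1.28 at the transition state, C7-C8 with a bond order of 1.43 and C2-C7 with a bond order of 1.34.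

B: And the charges on the atoms that part company?

A: Sulfur has a charge of 1.93 e on S6 at the reactant end of the path and a charge of 1.52 e on S6 at the transition state. At one methylene end stand a charge of -0.45 e on C3 at the reactant end of the path and a charge of -0.35 e on C3 at the transition state. At the other stand a charge of -0.44 e on C8 at the reactant end of the path and a charge of -0.29 e on C8 at the transition state.

B: Is there any intermediate stage on the way?

A: The path has a single stage. The two breaking bonds come with a synchronicity of 0.81 at the transition state.

B: And the overall look of the transition state?

A: The two breaking bonds have made 54% of their change in bond order on average at the transition state. The blind forecast that the transition state would be central holds: this is a central transition state.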